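Seeing the two structures, the forecaster thought of an acyl shift. It reasoned that the acetyl carbon would leave the enol oxygen and attach to the enamine carbon in one motion. The forecaster pictured the four reacting atoms as a small ring, and it expected a cramped arrangement there. The forecaster argued that the amino groups should make the attacking carbon eager for the acetyl carbon. It reasoned that the charge building on the departing oxygen would be stabilised as that oxygen becomes an amide oxygen. The forecaster judged the angle of attack inside so small a ring to be poor, and it expected the barrier to be high in spite of the help from the substituents. For the geometry, the forecaster expected the forming bond to be long, and it expected the breaking bond to be stretched beyond an ordinary ester value. The forecaster thought that the release of energy would pull the saddle point toward the reactant. It reasoned that the ring would force the two partial bonds to like lengths, so it guessed a central transition state.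

Now my own reading of the drawings, for later. The reactant is `C[C:8](=O)[O:2]/[C:9](N)=[CH:3]\N` and the product is `C[C:8](=O)[CH:3](N)[C:9](N)=[O:2]`. In the reactant the acetyl carbon C8 hangs on O2, and O2 sits on C9, which is double-bonded to C3. Both C9 and C3 carry an amino group. In the product C8 is bonded to C3, and C9 and O2 make up the amide carbonyl. Two bonds change as drawn: C8-O2 breaks and C8-C3 forms. Beside them, C9-C3 drops to a single bond and C9-O2 rises to a double bond. The atoms C8, O2, C9 and C3 close a ring of four at the transition state.

What does that ring look like at the saddle point? The calculation gives lengths of 1.96 Å for C8-O2 and 2.43 Å for C8-C3 at the transition state. A note on definitions before the bond orders: the bond orders are of Wiberg's kind, in the IAO basis and the charges are IAO charges, at B3LYP-D3(BJ)/def2-SVP on the data set's geometries. For the two bonds to the acetyl carbon the calculation gives a C8-O2 bond order of 0.32 at the transition state and a C8-C3 bond order of 0.22. The two bonds in the backbone show a C9-C3 bond order of 1.29 and a C9-O2 bond order of 1.18. On how far each has come: C8-O2 stands at 71% of its change in bond order, and C8-C3 stands at 22% of its change in bond order. At the transition state, C8-O2 is further along than C8-C3. Averaged over the pair, the two forming and breaking bonds have made 47% of their change in bond order on average at the transition state. The charges there show C8 with a charge of 0.44 e, C3 with a charge of -0.18 e and O2 with a charge of -0.57 e.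

Next the energies, with the convention noted once: the level is B3LYP-D3/TZVP in the gas phase and the energies are given in electronic energy, unless something else is named; a barrier is counted from the reactant as the data set optimised it on its own. The RGD1 data set gives the energies, at B3LYP-D3/TZVP; ours, on the set's geometries, are the bond orders and charges, at B3LYP-D3(BJ)/def2-SVP; the set assigned the saddle point to this reaction with a trained classifier, and it reports no path followed from it at a DFT level. The data set lists this step in the opposite direction: the side told here as the reactant is the one that it lists as the product, and the barrier told here is counted from the data set's own energies of the saddle point and of that side. For the climb the calculation gives a barrier in electronic energy at B3LYP-D3/TZVP in the gas phase (above the reactant as the data set optimised it on its own) that comes to 40.5 kcal/mol. Between the two sides it gives a reaction energy of -21.0 kcal/mol in electronic energy at B3LYP-D3/TZVP in the gas phase (between the molecules of the two sides, each as the data set optimised it on its own). For the way back it gives a reverse barrier in electronic energy at B3LYP-D3/TZVP in the gas phase (above the product as the data set optimised it on its own) that comes to 61.5 kcal/mol.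

Now item by item. On the barrier: the blind forecast of 34.0 kcal/mol for the barrier in electronic energy at B3LYP-D3/TZVP in the gas phase (above the reactant as the data set optimised it on its own) lies 6.5 kcal/mol under the calculated value. On the breaking bond: the blind forecast of 1.90 Å for C8-O2 at the transition state is 0.06 Å shorter than the calculated value and counts as a hit. On the forming bond: the forecast of 2.00 Å for C8-C3 is 0.43 Å shorter than the calculated value. On the position of the saddle point: the blind forecast that the transition state would be central holds: the saddle point is central.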